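Bonds to make and break, with the labels taken from this drawing, `C[C:2](=O)[O:1]/[C:4](C)=[CH:8]\[C:5](c1ccccc1F)=[O:3]>>C[C:2](=O)[O:3]/[C:5](c1ccccc1F)=[CH:8]\[C:4](C)=[O:1]`: O3-C2 forms and O1-C2 breaks. As drawn, from left to right, this step is a 1,5-shift of an acyl group between the two oxygens of an enol ester of a 1,3-dicarbonyl compound.

Start with the left side, `C[C:2](=O)[O:1]/[C:4](C)=[CH:8]\[C:5](=[O:3])c1ccccc1F`. C2 is the carbonyl carbon of an acetyl group, and on this side it is bonded to O1. O1 sits on C4, which also bears a methyl group and is double-bonded to C8. C8 carries one hydrogen and links on to C5. C5 bears O3 as a ketone oxygen, and its remaining substituent is a phenyl ring with fluorine at an ortho position. As drawn, O1 and C5 stand on the same side of the double bond between C4 and C8.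

Now the right side, `C[C:4](=[O:1])/[CH:8]=[C:5](\[O:3][C:2](C)=O)c1ccccc1F`. The acetyl group is on O3, and C2 keeps its methyl group and its own carbonyl oxygen. Neither of those two bonds is among the ones that change. C2 is bonded to O1 on the left and to O3 on the right.

The remaining changes run along the chain O1-C4-C8-C5-O3. C4-O1 rises to a double bond, and O1 becomes the ketone oxygen of the right-hand structure. C8-C4 drops to a single bond. C5-C8 rises to a double bond. O3-C5 drops to a single bond. That makes one bond formed, one broken and four changing order.

Each oxygen keeps its carbon: O1 stays on C4 and O3 stays on C5. No carbon-carbon bond forms or breaks anywhere in the chain. The substituents stay put as well, with the methyl group on C4, the hydrogen on C8 and the fluorinated aryl group on C5. So the two sides differ in where the acetyl group and the ketone lie. On the left the acetyl group is on the oxygen of the methyl-bearing carbon and the ketone is on the aryl side. On the right the acetyl group is on the oxygen of the aryl-bearing carbon and the ketone is on the methyl side.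

At B3LYP-D3(BJ)/def2-SVP in the gas phase: electronic energies, counted from the minimum at the reactant end of the path; a bond's progress is the share made of its change in Wiberg bond order between the path's two ends. 12.1 kcal/mol up to the saddle point, +0.1 kcal/mol from end to end of the path. The saddle point in numbers: O3-C2 1.73 Å (bond order 0.48) and O1-C2 1.73 Å (bond order 0.48). There the two forming and breaking bonds have come 51% of their way on the mean; in its class, 73 steps computed alike, the median is 50% and eight of ten lie between 49% and 51%: this step lies at the upper edge of that span, within a point of its end. These steps split at their median reaction energy, +0.3 kcal/mol: the half with the lower reaction energies has its saddle points at a median of 50%, the other half at 51%: within a point of each other: in this class the two halves do not part; this step is of the half with the lower reaction energies. Its class beside two others computed alike, in the order of their median reaction energies; each gives that median and the median of how far the bonds have come at the saddle points: a retro-Diels-Alder loss of dinitrogen from the bicyclic adduct of an azine and an alkene, 196 steps: -35.2 kcal/mol, 39%; a rearrangement of an isocyanide to a nitrile, 195 steps: -19.3 kcal/mol, 61%; this step's class, 73 steps: +0.3 kcal/mol, 50%. Eight of ten or more of the steps of this step's class keep within one point of its median; allow for as much on a next step of the class.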